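How high is the barrier of the step `CCO[C:1](=O)[O:2]/[CH:6]=[CH:9]\[CH:5]=[N:4]\C>>CCO[C:1](=O)[N:4](C)/[CH:5]=[CH:9]\[CH:6]=[O:2]` at each level of theory to hand, and how far do the numbers differ from level to level?

The bond N4-C1 forms and the bond O2-C1 breaks. In the reactant, O2 links C1 to C6, C6 is doubly bonded to C9, C9 is singly bonded to C5, and C5 is doubly bonded to N4, which carries a methyl group. The ethoxy group and the carbonyl oxygen stay on C1 throughout. Four other bonds change their order as drawn: C5-C9 rises to a double bond, C6-O2 rises to a double bond, N4-C5 drops to a single bond, and C9-C6 drops to a single bond. The step drawn here, read from left to right, is a 1,5-shift of an acyl group from oxygen to nitrogen.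

The saddle point and the minima on both sides were optimised at B3LYP-D3(BJ)/def2-SVP in the gas phase, and every other level here is a single point on these structures. What does it cost to reach this saddle point at the level of the optimisation, and what do the single points give for it? Unless something else is named, an energy here is an electronic energy at B3LYP-D3(BJ)/def2-SVP in the gas phase, and a barrier is counted from the reactant at its lowest located minimum. For the optimised structures, the calculation gives a 14.0 kcal/mol barrier in electronic energy above the reactant at its lowest located minimum at B3LYP-D3(BJ)/def2-SVP in the gas phase. The single point with the same functional and the triple-zeta basis set yields a 16.8 kcal/mol barrier in electronic energy above the reactant at its lowest located minimum at B3LYP-D3(BJ)/def2-TZVP//B3LYP-D3(BJ)/def2-SVP in the gas phase. The remaining single point comes to a 16.4 kcal/mol barrier in electronic energy above the reactant at its lowest located minimum at ωB97X-D/6-311+G(d,p)//B3LYP-D3(BJ)/def2-SVP in the gas phase.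

And what separates the two sides of the step? For the reactant and the product, the computed value is a reaction energy of -12.3 kcal/mol in electronic energy between the separate, relaxed molecules of the two sides at B3LYP-D3(BJ)/def2-SVP in the gas phase. The next single point yields a reaction energy of -9.6 kcal/mol in electronic energy between the separate, relaxed molecules of the two sides at B3LYP-D3(BJ)/def2-TZVP//B3LYP-D3(BJ)/def2-SVP in the gas phase. The remaining one comes to a reaction energy of -11.2 kcal/mol in electronic energy between the separate, relaxed molecules of the two sides at ωB97X-D/6-311+G(d,p)//B3LYP-D3(BJ)/def2-SVP in the gas phase.

How far, then, does each single-point barrier lie from the barrier at the level of the optimisation? Set against B3LYP-D3(BJ)/def2-SVP, B3LYP-D3(BJ)/def2-TZVP//B3LYP-D3(BJ)/def2-SVP raises the barrier, counted from the reactant at its lowest located minimum, by 2.9 kcal/mol, both in electronic energy in the gas phase. For the remaining single point, set against B3LYP-D3(BJ)/def2-SVP, ωB97X-D/6-311+G(d,p)//B3LYP-D3(BJ)/def2-SVP raises the barrier, counted from the reactant at its lowest located minimum, by 2.5 kcal/mol, both in electronic energy in the gas phase.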